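I start with what is drawn. The reactant is `C/[CH:5]=[CH:7]\[CH:2]=[C:9](/N)O`. C5 carries a methyl group and a hydrogen. C9 carries an amino group and a hydroxyl group. Between them sit C7 and C2, each with one hydrogen. The four carbons make an open chain with two double bonds. The product is `C[CH:5]1[CH:7]=[CH:2][C:9]1(N)O`, a ring of four carbons.

Now the bonds. C9-C5 forms, and that closes the ring. C9-C2 drops to a single bond. C7-C5 drops to a single bond. C2-C7 rises to a double bond. Nothing breaks. The reacting atoms make a ring of four atoms at the transition state.

What would someone say who had only these structures? The forecaster reasoned that only the pi system reorganizes, so the closure should go through a single twisted transition state with no intermediate. The forecaster argued that the twisting motion would disrupt overlap and make such a closure demanding. It reasoned that the amino and hydroxyl groups on C9 should take something off that cost. The forecaster thought that the small ring and the lost conjugation would keep the cost up. The forecaster judged the step to be uphill, so the transition state was expected to come late.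

I need conventions before I look at any value. For the energies, the level is B3LYP-D3(BJ)/def2-SVP in the gas phase and the energies are given in electronic energy, unless something else is named; a barrier is counted from the minimum at the reactant end of the path. For the bonds, by bond order is meant the Wiberg bond order in the IAO basis, by charge the IAO charge.

Now I walk the path from the reactant end. What I watch is the gap between C9 and C5, the two chain ends that must meet. I go to the top, where the calculation says that at 45% of the stretch of the path in which the bonds change the electronic energy at B3LYP-D3(BJ)/def2-SVP in the gas phase is 48.0 kcal/mol above the minimum at the reactant end of the path, with C9-C5 at 2.24 Å (bond order 0.43). That point is the summit, and the transition state lies at 45% of the stretch of the path in which the bonds change. On the position: the blind forecast that the transition state would be late does not hold: judged by how far the bond changes have come, the transition state is central.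

How high is the summit? The calculation gives a 48.0 kcal/mol barrier in electronic energy above the minimum at the reactant end of the path at B3LYP-D3(BJ)/def2-SVP in the gas phase. On the same geometry, the second level gives a 49.0 kcal/mol barrier in electronic energy above the minimum at the reactant end of the path at ωB97M-V/def2-TZVP//B3LYP-D3(BJ)/def2-SVP in the gas phase. On the height: the blind forecast of 38.0 kcal/mol for the barrier in electronic energy above the minimum at the reactant end of the path at B3LYP-D3(BJ)/def2-SVP in the gas phase came out 10.0 kcal/mol too low.

Next I look past the summit, toward the ring. I keep my eye on the same two carbons. Where do they stand near the end of the stretch? The calculation says that at 96% of the stretch of the path in which the bonds change the electronic energy at B3LYP-D3(BJ)/def2-SVP in the gas phase is 27.8 kcal/mol above the minimum at the reactant end of the path, with C9-C5 at 1.75 Å (bond order 0.84).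

One question is left. Does the path pause anywhere between the chain and the ring? On the shape of the path: the blind forecast that the path would run in one stage holds: the path runs in one stage.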